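Begin at the reactant end of the path, before any bond has started to change. What do you have in front of you? Write the reaction out with its labels: `[BH3-:6][NH3+:3].C[C:1](CC1OCCO1)=[O:8]>>[BH2:6][NH2:3].C[C@@H:1](CC1OCCO1)[OH:8]`. The step drawn here, read from left to right, is a transfer of two hydrogens from an amine borane to a carbonyl group.

Take the amine borane, `[BH3-:6][NH3+:3]`, and look at it atom by atom. Boron B6 and nitrogen N3 are joined by a single bond, and as drawn the boron carries a formal negative charge and the nitrogen a formal positive one. What else sits on these two atoms? Each bears three hydrogens and nothing besides. Two of those six hydrogens will move, and are named here after the atoms they start on: H3 on N3, and H6 on B6. Keep your eye on those two.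

Now the other partner, `C[C:1](CC1OCCO1)=[O:8]`, which is a ketone. Its carbonyl carbon C1 is double-bonded to O8, and O8 bears nothing else. What does C1 carry? On one side a methyl group, on the other a methylene group. That methylene is attached to a ring. The ring has five members, two oxygens and three carbons, which makes it a cyclic acetal. Its carbon between the two oxygens is the one that bears the methylene, so the acetal stands one carbon away from C1.

Which bonds have to change? Two bonds form: H3-O8 and H6-C1. Two bonds break: H3-N3 and B6-H6. C1-O8 drops to a single bond. All of this belongs to the same step.

What stands at the product end? You get two molecules. One is `[BH2:6][NH2:3]`, with B6 and N3 joined and each bearing two hydrogens, and with the formal charges gone. The other is the alcohol `C[C@@H:1](CC1OCCO1)[OH:8]`. There C1 bears the methyl group, the methylene group, the former H6 and O8, and O8 bears the former H3. C1 is now drawn as a stereocentre. The methyl group and the acetal ring stand on both sides as drawn, with every bond in them intact.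

Energies are electronic, at B3LYP-D3(BJ)/def2-SVP in the gas phase, counted from the complex of the two partners; how far a bond has come means the share made of its change in Wiberg bond order between the path's two ends. The step has a barrier of 15.0 kcal/mol and a reaction energy of -12.2 kcal/mol. At the saddle point H3-O8 measures 1.32 Å (bond order 0.33), H6-C1 measures 1.41 Å (bond order 0.40), H3-N3 measures 1.18 Å (bond order 0.56) and B6-H6 measures 1.35 Å (bond order 0.54). 38%: so far, on the mean, the four forming and breaking bonds have come at the saddle point; over 97 steps of the class, computed alike, the median is 38%, and the middle eight tenths run from 35% to 41%: this step lies inside that span. Up to a reaction energy of -15.3 kcal/mol, their median, these steps make up the more downhill half, with saddle points at a median of 38%; the other half at 39%: in this class the two halves do not part clearly; this step is of the less downhill half. Three classes, computed alike and ordered by their median reaction energies, each with that median and, behind it, the median of how far the bonds have come at its saddle points: 166 steps of the kind an intramolecular Diels-Alder reaction: -36.3 kcal/mol, 35%; this step's own class, 97 steps: -15.3 kcal/mol, 38%; 45 steps of the kind a loss of dihydrogen from a cyclohexa-1,4-diene to an arene: -3.4 kcal/mol, 47%.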